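This case starts at the reactant end of the path, with every bond as drawn on the left-hand side of `C1COC(C2(C3OCCO3)C[C:9](=[O+:2][O-:6])C2)O1>>C1COC(C2(C3OCCO3)C[C:9]3(C2)[O:6][O:2]3)O1`. The step drawn here, read from left to right, is a closure of a carbonyl oxide to a dioxirane.

The left-hand structure contains a four-membered ring made of carbon atoms alone. One carbon of that ring bears two five-membered rings, and each of these contains two oxygens and is attached through the carbon between them. C9 is the ring carbon across from that substituted position, and the two carbons beside C9 are methylene groups. C9 carries a double bond to O2. O2 carries a formal positive charge and a single bond to O6, and O6 carries a formal negative charge.

The right-hand side contains a three-membered ring of one carbon and two oxygens, and both formal charges are gone. C9 is that carbon, and it stays in the carbon ring as well. Reading from left to right, C9-O6 forms, which closes the new ring, and C9-O2 drops to a single bond. The bond between the two oxygens is drawn single on both sides, and the three other rings are drawn alike on both sides.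

What the drawing leaves open is the energy along the path and the course of the bond change between its two ends. Unless something else is named, barriers are counted from the minimum at the reactant end of the path and given in electronic energy, in the gas phase, at B3LYP-D3(BJ)/def2-SVP. By bond order is meant the Wiberg bond order in the IAO basis. The path runs in one stage.

Where does the transition state lie? The transition state lies at 11% of the stretch of the path in which the bonds change. The atoms to watch are C9 and O6: 11% of the way along the stretch of the path in which the bonds change, the electronic energy at B3LYP-D3(BJ)/def2-SVP in the gas phase lies 20.4 kcal/mol above the minimum at the reactant end of the path; C9-O6 measures 1.98 Å (bond order 0.36).

How high is the barrier to closing the new ring? The calculation arrives at a barrier that comes to 20.4 kcal/mol above the minimum at the reactant end of the path, in electronic energy at B3LYP-D3(BJ)/def2-SVP in the gas phase. Beside it stands a barrier that comes to 17.8 kcal/mol above the minimum at the reactant end of the path, in electronic energy at ωB97M-V/def2-TZVP//B3LYP-D3(BJ)/def2-SVP in the gas phase.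

How far has the bond change come at the transition state? Judged by how far the bond change has come at the transition state, 16% (under 40% early, over 60% late), the transition state is early; the per cent of the stretch says where it lies on the way, which is another measure.

Where along the stretch does the new bond between C9 and O6 reach the midpoint of its change? C9-O6 is half changed at 41% of the stretch of the path in which the bonds change.

C9 and O6 remain the pair to read: 50% of the way along the stretch of the path in which the bonds change, the electronic energy at B3LYP-D3(BJ)/def2-SVP in the gas phase lies 12.6 kcal/mol above the minimum at the reactant end of the path; C9-O6 measures 1.75 Å (bond order 0.67). The path goes on beyond the point at 50% of that stretch: the energy there is still 34.0 kcal/mol above the minimum at the product end of the path. The whole step carries a -21.4 kcal/mol reaction energy between the minima at the two ends of the path, in electronic energy at B3LYP-D3(BJ)/def2-SVP in the gas phase.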